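Which bonds have to change? In the drawn reaction, `C=C(C(=O)C(F)(F)F)/[CH:2]=[CH:4]\[CH:3]=[CH:1]/[CH3:6]>>C=C(C(=O)C(F)(F)F)[CH2:2]/[CH:4]=[CH:3]\[CH:1]=[CH2:6]`, H6-C2 has to form and H6-C6 has to break. H6 starts on C6, the methyl carbon at the end of the chain, and ends on C2, the chain carbon that carries the branch with the ketone and the trifluoromethyl group. What else has to give way? C1-C3 drops to a single bond and C4-C2 drops to a single bond, while C6-C1 rises to a double bond and C3-C4 rises to a double bond. The branch on C2 keeps all its bonds as drawn. As drawn, from left to right, this step is a [1,5]-sigmatropic hydrogen shift.

What has to be known before any barrier is quoted? The level behind it. The saddle point and the minima on both sides were optimised at B3LYP-D3(BJ)/def2-SVP, and every other level is a single point on those geometries. What does going to B3LYP/def2-SVP do to the barrier of this step? What does going to ωB97X-D/def2-TZVP do to it? And once those shifts are in hand, what is the barrier at each level? For all that comes next, unless the sentence names something else, read every energy as electronic energy at B3LYP-D3(BJ)/def2-SVP in the gas phase and every barrier as measured from the reactant at its lowest located minimum.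

The first check stays with the basis set of the geometry's own level: from B3LYP-D3(BJ)/def2-SVP to B3LYP/def2-SVP//B3LYP-D3(BJ)/def2-SVP the barrier, counted from the reactant at its lowest located minimum, rises by 2.8 kcal/mol; both barriers are in electronic energy in the gas phase. The second check takes another method and another basis set: from B3LYP-D3(BJ)/def2-SVP to ωB97X-D/def2-TZVP//B3LYP-D3(BJ)/def2-SVP the barrier, counted from the reactant at its lowest located minimum, rises by 2.8 kcal/mol; both barriers are in electronic energy in the gas phase.

Only now do the barriers themselves come in. How high is the saddle point at each level? Keeping the structures of the saddle point and of the minima on both sides as B3LYP-D3(BJ)/def2-SVP gave them, the barrier in electronic energy above the reactant at its lowest located minimum in the gas phase is 36.0 kcal/mol at B3LYP-D3(BJ)/def2-SVP, 38.8 kcal/mol at B3LYP/def2-SVP and 38.8 kcal/mol at ωB97X-D/def2-TZVP.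

What remains to be asked is where the product stands against the reactant. For the geometry's own level, the calculation arrives at a reaction energy of 2.2 kcal/mol at B3LYP-D3(BJ)/def2-SVP in the gas phase, in electronic energy, between the reactant and the product, each at its lowest located minimum. The single point with the shared basis set brings a reaction energy of 2.7 kcal/mol at B3LYP/def2-SVP//B3LYP-D3(BJ)/def2-SVP in the gas phase, in electronic energy, between the reactant and the product, each at its lowest located minimum. The remaining single point brings a reaction energy of 1.2 kcal/mol at ωB97X-D/def2-TZVP//B3LYP-D3(BJ)/def2-SVP in the gas phase, in electronic energy, between the reactant and the product, each at its lowest located minimum.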